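`C1CC1[N+:4](=[CH2:5])[O-:3].Fc1ccccc1[C:7]#[CH:6]`

The single change between the two reactions sits on N4: one carries a cyclopropyl group, the other a phenyl group. In the cyclopropyl member, N4 is bonded to a carbon of a ring of three atoms, and in the phenyl member to a carbon of a benzene ring of six atoms. The cyclopropyl member is drawn as `C1CC1[N+:4](=[CH2:5])[O-:3].Fc1ccccc1[C:7]#[CH:6]>>Fc1ccccc1[C:7]1=[CH:6][O:3][N:4](C2CC2)[CH2:5]1`, and the phenyl member as `c1ccc([N+:4](=[CH2:5])[O-:3])cc1.Fc1ccccc1[C:7]#[CH:6]>>Fc1ccccc1[C:7]1=[CH:6][O:3][N:4](c2ccccc2)[CH2:5]1`. The partner in each is the same alkyne, `[CH:6]#[C:7]c1ccccc1F`, whose inner carbon C7 bears the fluorinated ring and whose terminal carbon C6 bears a hydrogen. Nothing else differs between the two drawings.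

Two bonds form in the same step. C5-C7 closes between the methylene carbon and the inner alkyne carbon, and O3-C6 closes between the oxygen and the terminal alkyne carbon. The product holds a ring of five atoms: O3, N4, C5, C7 and C6. C5-N4 drops to a single bond, and C7-C6, a triple bond in the alkyne, is a double bond in the product. N4 gains no new bond of its own, yet it is bonded directly to O3 and to C5, and each of these gains one. The varied group therefore stands next to the atoms that gain a bond, and no bond within the group is drawn to change.

How high is the barrier with each group on N4? How far has each new bond come at the transition state, and where does each step end? The level is ωB97M-V/def2-TZVP//B3LYP-D3(BJ)/def2-SVP in the gas phase, the energies are given in electronic energy and a barrier is counted from the separated molecules, unless something else is named. In the calculation, going from the phenyl member to the cyclopropyl member raises the barrier in electronic energy above the separated molecules at ωB97M-V/def2-TZVP//B3LYP-D3(BJ)/def2-SVP in the gas phase by 3.4 kcal/mol, from 9.6 kcal/mol to 13.0 kcal/mol.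

Now the transition states. In each member the reacting atoms form a ring of five atoms. By bond order is meant the Wiberg bond order in the IAO basis, by charge the IAO charge, at B3LYP-D3(BJ)/def2-SVP. For the position along the path, the transition state is early in both members. C5 and O3 each lie one bond away from N4, and the question goes to the two new bonds in turn. Which of C5-C7 and O3-C6 has come further with the cyclopropyl group on N4? At the transition state of the cyclopropyl member, C5-C7 and O3-C6 are about equally far along. The phenyl group poses the same question. At the transition state of the phenyl member, O3-C6 and C5-C7 are about equally far along. Do the charges on the four ring-forming carbon and oxygen atoms differ between the members, and how evenly do the bonds change? Set side by side, the two members are about the same in the mean share of their change in bond order that the two forming bonds have made, the charge on C5, the charge on O3, the charge on C7, the charge on C6 and the synchronicity, all at the transition state.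

At the end of the step stands the ring with its two new bonds, and the reaction energy in electronic energy between the separate, relaxed molecules of the two sides at ωB97M-V/def2-TZVP//B3LYP-D3(BJ)/def2-SVP in the gas phase for the phenyl member, -54.9 kcal/mol, is lower than that for the cyclopropyl member, -52.5 kcal/mol. A second pair of barriers comes from the method behind the geometries: the barrier in electronic energy above the separated molecules at B3LYP-D3(BJ)/def2-SVP in the gas phase for the phenyl member, 4.4 kcal/mol, is lower than that for the cyclopropyl member, 8.3 kcal/mol.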